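`O=CC[C@:7]1(F)[N:8]=[N:3]1`

How high is the barrier of this step, and how far does that number differ from one level of theory to another?

Start with the drawing, before any number. C7 carries a fluorine atom and a methylene group, and that methylene group leads on to an aldehyde group. C7 is also part of a three-membered ring with N8 and N3, which are joined by a double bond. The step as drawn is `O=CC[C@:7]1(F)[N:8]=[N:3]1>>O=CC[C:7]F.[N:8]#[N:3]`. As drawn, from left to right, this step is a loss of dinitrogen from a diazirine to a carbene. Reading the two sides, C7-N8 breaks and C7-N3 breaks. N8 and N3 leave as dinitrogen, and C7 stays bonded to the fluorine atom and the methylene group.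

The saddle point and the minima on both sides were optimised at B3LYP-D3(BJ)/def2-SVP, and each other level here is a single point on that set of geometries. Two questions stand open. How high does the saddle point lie above the reactant? And how far does that figure differ from level to level?

What follows is electronic energy at B3LYP-D3(BJ)/def2-SVP in the gas phase, with each barrier counted from the reactant at its lowest located minimum, wherever nothing else is named. The calculation gives a barrier that comes to 34.3 kcal/mol in electronic energy above the reactant at its lowest located minimum at B3LYP-D3(BJ)/def2-SVP in the gas phase. Between the two sides lies a reaction energy of 13.8 kcal/mol in electronic energy between the separate, relaxed molecules of the two sides at B3LYP-D3(BJ)/def2-SVP in the gas phase.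

Now the other levels, one at a time. Begin with the level that keeps this functional and takes another basis set. It gives a barrier that comes to 31.6 kcal/mol in electronic energy above the reactant at its lowest located minimum at B3LYP-D3(BJ)/6-31G(d)//B3LYP-D3(BJ)/def2-SVP in the gas phase. For the two sides it has a reaction energy of 13.2 kcal/mol in electronic energy between the separate, relaxed molecules of the two sides at B3LYP-D3(BJ)/6-31G(d)//B3LYP-D3(BJ)/def2-SVP in the gas phase. With B3LYP-D3(BJ)/def2-SVP as the reference, B3LYP-D3(BJ)/6-31G(d)//B3LYP-D3(BJ)/def2-SVP gives a barrier, counted from the reactant at its lowest located minimum, that is 2.7 kcal/mol lower, in electronic energy in the gas phase.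

Next comes the level that keeps the basis set of the reference and takes another functional. Here the result is a barrier that comes to 40.6 kcal/mol in electronic energy above the reactant at its lowest located minimum at PBE0-D3(BJ)/def2-SVP//B3LYP-D3(BJ)/def2-SVP in the gas phase. Beside it stands a reaction energy of 22.8 kcal/mol in electronic energy between the separate, relaxed molecules of the two sides at PBE0-D3(BJ)/def2-SVP//B3LYP-D3(BJ)/def2-SVP in the gas phase. With B3LYP-D3(BJ)/def2-SVP as the reference, PBE0-D3(BJ)/def2-SVP//B3LYP-D3(BJ)/def2-SVP gives a barrier, counted from the reactant at its lowest located minimum, that is 6.3 kcal/mol higher, in electronic energy in the gas phase.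

Three levels remain, which share one basis set and differ in functional. The first of them yields a barrier that comes to 37.8 kcal/mol in electronic energy above the reactant at its lowest located minimum at M06-2X/def2-TZVP//B3LYP-D3(BJ)/def2-SVP in the gas phase. With it goes a reaction energy of 10.3 kcal/mol in electronic energy between the separate, relaxed molecules of the two sides at M06-2X/def2-TZVP//B3LYP-D3(BJ)/def2-SVP in the gas phase. With B3LYP-D3(BJ)/def2-SVP as the reference, M06-2X/def2-TZVP//B3LYP-D3(BJ)/def2-SVP gives a barrier, counted from the reactant at its lowest located minimum, that is 3.5 kcal/mol higher, in electronic energy in the gas phase.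

The second yields a barrier that comes to 37.0 kcal/mol in electronic energy above the reactant at its lowest located minimum at ωB97X-D/def2-TZVP//B3LYP-D3(BJ)/def2-SVP in the gas phase. Its companion for the two sides is a reaction energy of 10.3 kcal/mol in electronic energy between the separate, relaxed molecules of the two sides at ωB97X-D/def2-TZVP//B3LYP-D3(BJ)/def2-SVP in the gas phase. With B3LYP-D3(BJ)/def2-SVP as the reference, ωB97X-D/def2-TZVP//B3LYP-D3(BJ)/def2-SVP gives a barrier, counted from the reactant at its lowest located minimum, that is 2.7 kcal/mol higher, in electronic energy in the gas phase.

The third yields a barrier that comes to 35.8 kcal/mol in electronic energy above the reactant at its lowest located minimum at ωB97M-V/def2-TZVP//B3LYP-D3(BJ)/def2-SVP in the gas phase. For the two sides it has a reaction energy of 7.6 kcal/mol in electronic energy between the separate, relaxed molecules of the two sides at ωB97M-V/def2-TZVP//B3LYP-D3(BJ)/def2-SVP in the gas phase. With B3LYP-D3(BJ)/def2-SVP as the reference, ωB97M-V/def2-TZVP//B3LYP-D3(BJ)/def2-SVP gives a barrier, counted from the reactant at its lowest located minimum, that is 1.5 kcal/mol higher, in electronic energy in the gas phase.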